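`CC[N:3]=[N+:4]=[N-:9].c1coc(C[C:1]#[CH:8])n1>>CC[n:3]1[n:4][n:9][c:1](Cc2ncco2)[cH:8]1`

`C[N:3]=[N+:4]=[N-:9].c1coc(C[C:1]#[CH:8])n1>>C[n:3]1[n:4][n:9][c:1](Cc2ncco2)[cH:8]1`

The two reactions shown share their class: either one, taken from left to right as drawn, is a 1,3-dipolar cycloaddition of an azide to an alkyne.

Both members have the same alkyne on the left-hand side: C1 and C8 are joined by a triple bond, C8 bears a hydrogen, and C1 bears a methylene carbon attached to an oxazole ring at the ring carbon between its oxygen and nitrogen. Beside this alkyne stands an azide, a chain of three nitrogens N3, N4 and N9, drawn with double bonds N3-N4 and N4-N9, a positive formal charge on N4 and a negative one on N9. The right-hand side of each member is a single molecule, a triazole, whose ring of five atoms runs N3, N4, N9, C1, C8. Two bonds form, N3-C8 and N9-C1. No connection between atoms breaks: N3-N4, N4-N9 and C8-C1 stand on the right as ring bonds, while the triple bond, the two double bonds and the formal charges of the left-hand side are gone. The one change from member to member is the group on N3, ethyl in the ethyl member and methyl in the methyl member. It is attached directly to N3, an atom whose bonds change, at the end of the azide chain on the left-hand side and on the ring on the right-hand side.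

The reaction energies compared come from the single level B3LYP-D3(BJ)/def2-SVP, for the gas phase; one definition serves both members: right-hand side less left-hand side, taken between the separate, relaxed molecules of the two sides; reaction energies are ranked with their signs, the more negative being the lower, and not ranked at 1.0 kcal/mol or less apart; reactants and products keep the structures optimised at B3LYP-D3(BJ)/def2-SVP, where their harmonic frequencies are computed as well; the conditions behind a free energy are an ideal gas at 1 atm for each molecule, and 298.15 K; two molecules end as one in both reactions: translation and rotation are given up for vibration, a loss of entropy that the free energy counts and the electronic energy does not. In electronic energy the reaction energy of the ethyl member is -78.5 kcal/mol and that of the methyl member -78.4 kcal/mol, 0.1 kcal/mol from each other: no lower member is named. The ethyl member's reaction energy in free energy amounts to -62.0 kcal/mol, the methyl member's to -60.6 kcal/mol; the two differ by 1.4 kcal/mol, with the ethyl member the lower. The difference, the methyl member's reaction energy less the ethyl member's, is itself a reaction energy: that of a formal exchange, the methyl member's reaction run forwards and the ethyl member's run backwards. The ethyl member's reaction energy shifts by +16.5 kcal/mol between electronic energy and free energy; the methyl member's shifts by +17.8 kcal/mol: the difference goes from +0.1 kcal/mol to +1.4 kcal/mol, a change of 1.3 kcal/mol. In this class, where 420 pairs of 327 reactions are counted, a pair's difference changes by a median of 0.4 kcal/mol, against 18.2 kcal/mol for a reaction energy alone, both as sizes; in eight pairs out of ten the change is 0.8 kcal/mol or less; of 264 pairs with a lower member in electronic energy, that member is still the lower in free energy in 225, the other one in none, and the call is too close in 39; this pair is one of the pairs counted for the class. For a pair of the class that was not counted, no correction is applied: the difference in electronic energy is taken over in free energy, and eight times out of ten that misses by 0.8 kcal/mol or less; the lower member stays the lower in 225 of 264 pairs that can be ranked; one reaction energy alone shifts by 18.2 kcal/mol in the median, at least double the 0.4 kcal/mol of a difference; what is measured is the change of the kind of energy, not the error of the harmonic treatment. The rule, applied to this pair, misses by 1.3 kcal/mol, outside the 0.8 kcal/mol allowed; in electronic energy no lower member can be named, while in free energy the ethyl member lies lower.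

How often such an estimate holds was counted on some computed cases of the class; for further cases it may hold less often.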